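`CC(C)(C)[CH:8]=[C:5]=O.CC(C)[CH:1]=[O:3]`

C8-C1 forms and C5-O3 forms; those are the two new bonds. Nothing breaks outright: C8-C5 drops to a single bond and C1-O3 drops to a single bond. The whole reaction with its labels, for later reference: `CC(C)(C)[CH:8]=[C:5]=O.CC(C)[CH:1]=[O:3]>>CC(C)[C@H:1]1[C@H:8](C(C)(C)C)[C:5](=O)[O:3]1`.

One molecule is tert-butylketene, `CC(C)(C)[CH:8]=[C:5]=O`. Read along the chain: a tert-butyl group on C8, one hydrogen on C8, a double bond from C8 to C5, and a second double bond from C5 to an unlabelled oxygen. C5 carries that oxygen and no carbon group of its own.

The other molecule is isobutyraldehyde, `CC(C)[CH:1]=[O:3]`. C1 is its carbonyl carbon, with one hydrogen and an isopropyl group on it, and O3 is its carbonyl oxygen, with no group on it. Of the four reacting atoms, then, C8 and C1 are the two that bear an alkyl group.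

The product is `CC(C)[C@H:1]1[C@H:8](C(C)(C)C)[C:5](=O)[O:3]1`. It contains a four-membered ring of three carbons and one oxygen: a beta-lactone. Going round the ring as drawn: C1, C8, C5, O3, and back to C1. The tert-butyl group stays on C8 and the isopropyl group stays on C1, and each of these two carbons keeps its one hydrogen. Those two alkyl groups now stand on neighbouring ring carbons. C1 and C8 each have four single bonds in the product, and both are drawn with a defined configuration. The unlabelled oxygen stays on C5 as the carbonyl oxygen outside the ring. C5 is the carbonyl carbon of the lactone, and O3 is the ring oxygen, joined to C1 on one side and to C5 on the other.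

This reaction's class has a card, which rests on 31 reactions of our own computing; each is, as drawn, a [2+2] cycloaddition of a ketene with a carbonyl compound to a beta-lactone, and has a path that joins its two ends; all of them pair a monosubstituted ketene with an aliphatic aldehyde, and have 9 to 12 non-hydrogen atoms in all. At ωB97M-V/def2-TZVP//B3LYP-D3(BJ)/def2-SVP in the gas phase, all energies are electronic; a barrier counts from the separated molecules. The card's median barrier is 17.9 kcal/mol, and eight of ten of its barriers lie between 11.7 kcal/mol and 23.1 kcal/mol. Tried on its own members, each left out in turn, the median of the others misses the calculated barrier by 3.3 kcal/mol on the mean; 48% of these estimates lie within two kcal/mol. For this reaction the estimate, the median of the other members, is 17.8 kcal/mol. The barrier from the calculation itself is 22.3 kcal/mol. Against the card's middle eight tenths this barrier lies inside the span. The estimate is 4.5 kcal/mol too low; this miss is larger than the card's mean error, 3.3 kcal/mol. At the saddle point, C8-C1: between 2.10 Å and 2.45 Å in eight of ten of the card's reactions, 2.33 Å by the card's estimate, 2.37 Å in the calculation; C5-O3: between 1.68 Å and 2.10 Å in eight of ten of the card's reactions, 1.83 Å by the card's estimate, 1.75 Å in the calculation. The saddle point is early, judged by how far the bond changes have come.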